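Two bonds have to be made in `CCC[C:4]#[N+:7][C-:5](C)C.C[N:6]=[CH2:2]>>CCC[C:4]1=[N:7][C:5](C)(C)[N:6](C)[CH2:2]1`: C4-C2 and C5-N6. C2-N6 drops to a single bond, and the carbon-nitrogen triple bond at C4 becomes a double bond. As drawn, from left to right, this step is a 1,3-dipolar cycloaddition of a nitrile ylide to an imine.

The nitrile ylide `CCC[C:4]#[N+:7][C-:5](C)C` carries C4 at one end of its reacting unit and C5 at the other, with N7 between them. C4 bears a propyl group and is tied to N7 by the triple bond; N7 carries the positive formal charge. C5 carries the negative formal charge and two methyl groups. The imine `[CH2:2]=[N:6]C` has a methylene end, C2, doubly bonded to N6, and N6 bears a methyl group. Each of the two new bonds joins one end of the ylide unit to one end of the imine double bond. C4 bonds to C2 and C5 bonds to N6, so a ring closes through C4, C2, N6, C5 and N7. The product `CCC[C:4]1=[N:7][C:5](C)(C)[N:6](C)[CH2:2]1` holds a five-membered ring with a double bond inside it, and it carries no formal charges. In that ring C5 stands between N7 and N6, and C2 stands between N6 and C4; C4 keeps the propyl group and has its double bond to N7. N6 keeps its methyl group and C5 keeps both of its methyl groups.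

Energies and bond orders now come in. From here on, unless the sentence names something else, read every energy as electronic energy at B3LYP-D3(BJ)/def2-SVP in the gas phase and every barrier as measured from the complex of the two partners. Likewise, the charges are IAO charges and the bond orders are of Wiberg's kind, in the IAO basis.

The two bonds to look at along the path are C4-C2 and C5-N6. 26% of the way along the stretch of the path in which the bonds change, the electronic energy at B3LYP-D3(BJ)/def2-SVP in the gas phase lies 4.6 kcal/mol above the complex of the two partners; C4-C2 measures 2.43 Å (bond order 0.19), C5-N6 measures 2.65 Å (0.10). Where does the transition state lie? The transition state is reached at 39% of the stretch of the path in which the bonds change. How high does it stand? The calculation gives a 5.3 kcal/mol barrier above the complex of the two partners, in electronic energy at B3LYP-D3(BJ)/def2-SVP in the gas phase, beside a 6.8 kcal/mol barrier above the complex of the two partners, in electronic energy at ωB97M-V/def2-TZVP//B3LYP-D3(BJ)/def2-SVP in the gas phase. How much of the change in bond order has happened at that point? The two forming bonds have made 22% of their change in bond order at the transition state, on average: by that measure (under 40% early, over 60% late) it is early; where it lies on the way, in per cent of the stretch, is another measure. The path has a single stage.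

The same four atoms, C4, C2, C5 and N6, are the ones to look at again. 98% of the way along the stretch of the path in which the bonds change, the electronic energy at B3LYP-D3(BJ)/def2-SVP in the gas phase lies 42.8 kcal/mol below the complex of the two partners; C4-C2 measures 1.59 Å (bond order 0.96), C5-N6 measures 1.68 Å (0.87). The path goes on beyond the point at 98% of that stretch: the energy there is still 15.7 kcal/mol above the minimum at the product end of the path. The step has a reaction energy that comes to -58.5 kcal/mol between the minima at the two ends of the path, in electronic energy at B3LYP-D3(BJ)/def2-SVP in the gas phase. For steps of this kind the more reliable ωB97M-V/def2-TZVP puts the reaction energy about 7 kcal/mol lower than B3LYP-D3(BJ)/def2-SVP does, which would make it about -66 kcal/mol for this step.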